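`C[C@@H:8]([C:6]#[N:3])[C:5](=O)[CH3:2]`

I start where the forecaster started. The forecaster thought of a ring of six atoms: N3, C6, C8, C5, C2 and H2. I check that against the drawing. The starting molecule is `CC(=O)[C@@H](C)C#N`, and with labels it is `C[C@@H:8]([C:6]#[N:3])[C:5](=O)[CH3:2]`. C8 carries a methyl group, the cyano group and the acetyl group. H2 sits on C2, the methyl carbon of the acetyl group. N3 is the nitrogen of the cyano group. The count of six is right.

What has to happen? N3-H2 forms. C2-H2 breaks. C8-C5 breaks. Two molecules leave, `CC=C=N` and `C=C=O`. I commit to that list and move on.

Now the forecaster's argument for the climb. The forecaster reasoned that the hydrogen on a ketone methyl group would be only weakly activated. It reasoned that a nitrile nitrogen should be a poor acceptor for that hydrogen. The forecaster judged that the lone pair would have to bend toward H2. It thought of the carbon-carbon bond to be cut as a plain single bond. The forecaster reasoned that the two cumulene products would keep much less bond energy than the ketone and nitrile. From this it expected a high barrier.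

Next, the look of the saddle point. The forecaster argued that a costly reaction should have a transition state like its products. It expected the carbon-carbon bond to be well stretched. It expected the hydrogen to be more than halfway across to nitrogen. The forecaster thought the methyl group on C8 and the cyano group would change this little. So the guess was a late transition state, with one length each for the two breaking bonds.

I turn to the calculation, geometry to begin with. On the course of the path, the path runs in one stage. For the carbon-carbon bond the calculation gives a C8-C5 distance of 1.56 Å at the reactant end of the path. For the hydrogen's old bond it gives a C2-H2 distance of 1.10 Å. At the top the calculation finds 1.25 Å for N3-H2 and 1.48 Å for C2-H2 and 2.45 Å for C8-C5 at the transition state. Once the hydrogen has arrived, the calculation gives an N3-H2 distance of 1.03 Å at the product end of the path.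

How far has each bond changed? I need a convention for that: by bond order is meant the Wiberg bond order in the IAO basis, by charge the IAO charge, at B3LYP-D3(BJ)/def2-SVP. Then, by the calculation, N3-H2 has made 55% of its change in bond order at the transition state. Likewise C2-H2 has made 60% of its change in bond order, and C8-C5 has made 74% of its change in bond order. Over the set, on average the three forming and breaking bonds stand at 63% of their change in bond order. The two breaking bonds can be set side by side: the bond order of C2-H2 at the transition state, 0.38, is larger than that of C8-C5, 0.24. The bonds inside the two fragments respond too. The calculation gives a bond order of 1.40 for C5-C2 at the transition state and a bond order of 1.50 for C8-C6. In the cyano group it gives a bond order of 2.32 for C6-N3.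

A look at the charges on the moving hydrogen. The calculation puts 0.17 e on H2 at the reactant end of the path, and then 0.24 e on H2 at the transition state.

Now the energy. A convention again: the level is M06-2X/def2-TZVP//B3LYP-D3(BJ)/def2-SVP in the gas phase and the energies are given in electronic energy, unless something else is named; a barrier is counted from the minimum at the reactant end of the path. The calculation gives a barrier of 71.8 kcal/mol in electronic energy above the minimum at the reactant end of the path at M06-2X/def2-TZVP//B3LYP-D3(BJ)/def2-SVP in the gas phase. What do other functionals make of it? By the calculation, the same saddle point gives a barrier in electronic energy above the minimum at the reactant end of the path in the gas phase of 65.5 kcal/mol at B3LYP-D3(BJ)/def2-SVP, 73.3 kcal/mol at ωB97M-V/def2-TZVP and 71.8 kcal/mol at M06-2X/def2-TZVP. For the whole step the calculation gives a reaction energy of 46.4 kcal/mol in electronic energy between the minima at the two ends of the path at M06-2X/def2-TZVP//B3LYP-D3(BJ)/def2-SVP in the gas phase.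

Now I go through the guesses one at a time. On the hydrogen's old bond, the blind forecast of 1.40 Å for C2-H2 at the transition state came out 0.08 Å too short, which counts as a hit. On the carbon-carbon bond, the forecast of 2.15 Å for C8-C5 came out 0.30 Å too short. On the character of the saddle point, the blind forecast that the transition state would be late holds: this is a late transition state. On the height of the climb, the blind forecast of 60.0 kcal/mol for the barrier in electronic energy above the minimum at the reactant end of the path at M06-2X/def2-TZVP//B3LYP-D3(BJ)/def2-SVP in the gas phase came out 11.8 kcal/mol too low.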